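Study note, one step. The forecaster could see the structures, the bonds that change, the level and the medium, and it could see no number from the calculation.

The step as drawn: `COC[CH2:4][OH:9].CC(C)[CH:1]=[O:5]>>COC[CH:4]=[O:9].CC(C)[CH2:1][OH:5]`

As drawn, from left to right, this step is an uncatalysed transfer of two hydrogens from an alcohol to a carbonyl group.

Partner A is `COC[CH2:4][OH:9]`, which bears O9, H4, C4 and H9, and partner B is `CC(C)[CH:1]=[O:5]`, which bears C1 and O5.

Reading the drawing: C4 carries O9 and H4 and a methoxymethyl group, and H9 sits on O9. C1 carries an isopropyl group and is doubly bonded to O5. Two bonds form, H4-C1 and H9-O5. Two break, H4-C4 and O9-H9. C4-O9 rises to a double bond and C1-O5 drops to a single bond.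

The forecaster pictured a direct double transfer across a ring of C4, O9, H9, O5, C1 and H4. It reasoned that with no metal or acid to polarise the carbonyl this transfer would demand a great deal of reorganisation at once. The barrier should pay for all of that reorganisation. The methoxymethyl group should make H4 less willing to leave C4, and the isopropyl group should make C1 a less eager acceptor. The forecaster judged both effects small and pushing the same way. The transition state should then sit near the middle of the path. The forecaster pictured H9 close to midway between O9 and O5. The new bond to O5 should be marginally shorter than the breaking bond to O9.

Now the optimised saddle point, one hydrogen at a time, starting with H9. At O5 the calculation has H9-O5 at 0.97 Å at the product end of the path and H9-O5 at 1.18 Å at the transition state. The forecast of 1.18 Å for H9-O5 was exactly right, which counts as a hit. At O9 the path has O9-H9 at 0.97 Å at the reactant end of the path and O9-H9 at 1.21 Å at the transition state. The forecast of 1.22 Å for O9-H9 was 0.01 Å too long, which counts as a hit.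

The carbon side comes next, where H4 travels from C4 to C1. On C4 the computed path has H4-C4 at 1.11 Å at the reactant end of the path and H4-C4 at 1.33 Å at the transition state. On C1 it has H4-C1 at 1.34 Å and H4-C1 at 1.11 Å at the product end of the path.

By bond order is meant the Wiberg bond order in the IAO basis, by charge the IAO charge. How far have the four bonds come at the saddle point? The bond order of H4-C1 at the transition state, 0.46, and that of H9-O5, 0.45, are about the same, and the bond order of H4-C4 at the transition state, 0.46, and that of O9-H9, 0.42, are about the same. The two carbon-oxygen bonds stand at C4-O9 with a bond order of 1.32 at the transition state and C1-O5 with a bond order of 1.30. The four forming and breaking bonds have made 51% of their change in bond order on average. The same structure carries a synchronicity of 0.98 at the transition state. H4-C1, H9-O5, H4-C4 and O9-H9 are about equally far along at the transition state. The blind forecast that the transition state would be central holds: the transition state is central. Along the path the bonds change in one stage.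

What passes between the two molecules at this point? Partner A has given up 0.19 e of charge at the transition state, and partner B has taken up 0.19 e of charge at the transition state. On the frontier orbitals, the gap from the HOMO of partner A to the LUMO of partner B at B3LYP-D3(BJ)/def2-SVP, 6.4 eV, is smaller than the gap from the HOMO of partner B to the LUMO of partner A at B3LYP-D3(BJ)/def2-SVP, 8.2 eV.

Now the energy. Unless something else is named, an energy here is an electronic energy with zero-point energy at B3LYP-D3(BJ)/def2-SVP in the gas phase, and a barrier is counted from the complex of the two partners. The price of bending each partner into its saddle-point shape comes up here: the electronic distortion energy of partner B at B3LYP-D3(BJ)/def2-SVP in the gas phase, 15.3 kcal/mol, is smaller than that of partner A, 52.2 kcal/mol. Opposite that price stands an electronic interaction energy of -47.1 kcal/mol between the two distorted partners at the transition state at B3LYP-D3(BJ)/def2-SVP in the gas phase. For the whole step, the calculation has a reaction energy of 1.1 kcal/mol in electronic energy with zero-point energy between the minima at the two ends of the path at B3LYP-D3(BJ)/def2-SVP in the gas phase.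

Two continuum media are worth a note. Going from the gas phase to the SMD (solvation model based on density) continuum model of acetonitrile at B3LYP-D3(BJ)/def2-SVP, in electronic energy, raises the barrier, counted from the separated molecules, by 1.1 kcal/mol. Going from the gas phase to the SMD (solvation model based on density) continuum model of toluene at B3LYP-D3(BJ)/def2-SVP, in electronic energy, moves the barrier, counted from the separated molecules, by 0.8 kcal/mol, which counts as about the same.

Back to the isolated pair for the climb itself. A second functional and basis set on the same structures give a 27.1 kcal/mol barrier in electronic energy with zero-point energy above the complex of the two partners at M06-2X/def2-TZVP//B3LYP-D3(BJ)/def2-SVP in the gas phase. The reference figure for this note is a 23.9 kcal/mol barrier in electronic energy with zero-point energy above the complex of the two partners at B3LYP-D3(BJ)/def2-SVP in the gas phase. The blind forecast of 36.0 kcal/mol for the barrier in electronic energy with zero-point energy above the complex of the two partners at B3LYP-D3(BJ)/def2-SVP in the gas phase was 12.1 kcal/mol too high.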